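`C/[CH:1]=[NH+:9]\[CH2-:8].N[CH2:3]O`

Start at the reacting atoms: a methyl group and one hydrogen sit on C1, an amino group and a hydroxyl group on C3, as drawn in `C/[CH:1]=[NH+:9]\[CH2-:8].N[CH2:3]O>>C[CH2:1][NH:9][CH2:8][CH:3](N)O`. A carbon-carbon bond forms, a carbon-hydrogen bond forms, a carbon-hydrogen bond breaks and a carbon-nitrogen double bond becomes a single bond: this pattern the step shares with the other members of its class, steps that start from two molecules, all from a public data set, all recomputed alike. The class takes in which changing bonds share an atom and leaves out all else in a structure; in size the members go up to 10 non-hydrogen atoms. One molecule, `[CH2-:8]/[NH+:9]=[CH:1]\C`, is a short charged chain: C1 is doubly bonded to N9, N9 bears a hydrogen and the formal positive charge, and N9 is singly bonded to C8, a methylene end with the formal negative charge. The other molecule, `N[CH2:3]O`, is aminomethanol: C3 is its only carbon, and besides the amino and hydroxyl groups it bears two hydrogens, one of them H3. Between the two molecules, C3-C8 forms, a new link from the methylene end to C3. H3 changes carbons: C3-H3 breaks and C1-H3 forms, in the same step. C1-N9 drops to a single bond. What is new in the neutral open-chain product `C[CH2:1][NH:9][CH2:8][CH:3](N)O`: C1 is now the methylene of an ethyl group on N9, N9 is a neutral secondary amine nitrogen, C8 links N9 to C3, and C3 now bears C8, the amino group, the hydroxyl group and one hydrogen. Both barriers are electronic energies in the gas phase, counted from the separated molecules, on geometries from B3LYP-D3(BJ)/def2-SVP. From B3LYP-D3(BJ)/def2-SVP to ωB97M-V/def2-TZVP this step's barrier goes from 31.7 kcal/mol to 37.0 kcal/mol: by +5.3 kcal/mol. Eight of ten of the 78 steps of its class computed alike show a move between +1.0 kcal/mol and +6.3 kcal/mol, with a median of +3.1 kcal/mol: this step lies inside that span. A median move of +3.1 kcal/mol is less than the scatter around it: the allowance counts for more than the median; what carries over to a next step computed alike is the barrier at B3LYP-D3(BJ)/def2-SVP plus the class's median, with an allowance of 3.2 kcal/mol, as an estimate of the barrier at ωB97M-V/def2-TZVP: eight of ten or more of the counted steps lay inside. Taken as it is, this step's barrier at B3LYP-D3(BJ)/def2-SVP misses the one at ωB97M-V/def2-TZVP by 5.3 kcal/mol; with the median added it reads 34.8 kcal/mol and misses by 2.2 kcal/mol: within the allowance. This step is one of the 78 steps counted.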